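Good morning, everyone. Start at the reactant end of the path, before any bond has started to change, and keep the whole reaction in front of you: `CCO[C:1]1=[N:4][C@H:3](C)[CH2:7]1>>CCO[C:1](/[N:4]=[CH:3]/C)=[CH2:7]`. As drawn, from left to right, this step is a four-electron ring opening of a 1-azetine.

What do you see on the left? The reactant is a single molecule built on a four-membered ring. Walk round that ring and you pass C1, then N4, then C3, then C7, and C7 is joined back to C1. The one double bond of the ring lies between C1 and N4; the other ring bonds are drawn single.

What sits on those atoms? C1 carries an ethoxy group, attached through its oxygen, and has no hydrogen. N4 carries neither a hydrogen nor a group. C3 carries a methyl group and one hydrogen, and as drawn it is a stereocentre. C7 is a methylene carbon, with two hydrogens and no other group. The ethoxy group therefore stands on the carbon of the double bond, and the methyl group stands on the carbon that is singly bonded to the nitrogen.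

And on the right? The product is an open chain with the same atoms and no ring. C7 is now a methylene end, doubly bonded to C1. C1 still bears the ethoxy group and is singly bonded to N4. N4 is doubly bonded to C3, which keeps its methyl group and its hydrogen and is no longer a stereocentre.

Which bonds have to change? You can read them straight off the two drawings. C7-C3 breaks, and the ring opens there. C7-C1 rises to a double bond. N4-C3 rises to a double bond. C1-N4 drops to a single bond. No new bond forms between atoms that were unconnected, and you count one double bond on the left and two on the right. Those four bonds are the whole change from one end of the path to the other.

How far a bond has come means the share that it has made of its change in Wiberg bond order between the path's two ends; energies are electronic, at B3LYP-D3(BJ)/def2-SVP, in the gas phase, counted from the minimum at the reactant end of the path. 33.7 kcal/mol is the barrier, +2.2 kcal/mol the reaction energy. At the saddle point C7-C3 measures 2.17 Å (bond order 0.55). There the breaking bond has come 48% of its way; in its class, 284 steps computed alike, the median is 46% and eight of ten lie between 44% and 50%: this step lies inside that span. Cut in two at their median reaction energy, -6.2 kcal/mol, these steps part so: the more downhill half has its saddle points at a median of 45%, the other half at 47%: in this class the bonds have come less far at the saddle points of the more downhill steps; this step is of the less downhill half. Beside two other classes computed alike, from the most downhill on, each with its median reaction energy and the median of how far the bonds have come at its saddle points: 149 steps of the kind a 1,3-dipolar cycloaddition of a nitrile imine to an alkyne: -107.9 kcal/mol, 15%; 614 steps of the kind a hetero-Diels-Alder reaction of a diene with a heterodienophile: -15.4 kcal/mol, 43%; this step's own class, 284 steps: -6.2 kcal/mol, 46%. In this step's class the bonds have come within 4 points of the class's median in eight of ten or more of the steps: so much to allow for on a next step of the class; less far the more downhill that next step is.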